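Question: which bonds change in this step, how high does the calculation place its barrier, and what does that barrier say for a further step of its class?

In `O=[C:4]1[O:1][CH2:6][CH:5]=[CH:8][C@H:2]1C1CCC1>>O=[C:4]=[O:1].C1CC(/[CH:2]=[CH:8]/[CH:5]=[CH2:6])C1`, a cyclobutyl group and one hydrogen sit on C2, which is bonded to the carbonyl carbon C4 and to the alkene carbon C8. The step drawn here, read from left to right, is a retro-hetero-Diels-Alder loss of carbon dioxide from a 3,6-dihydro-2-pyranone to a diene.

C4 bears the carbonyl oxygen and is bonded to the ring oxygen O1, which is bonded in turn to the methylene carbon C6. C5 and C8 carry one hydrogen each and share the ring double bond. These atoms and C2 make up a six-membered ring.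

C2-C4 breaks and C6-O1 breaks. O1-C4 rises to a double bond, and C4 leaves as carbon dioxide, `O=[C:4]=[O:1]`, with O1 and the carbonyl oxygen on it. C2-C8 rises to a double bond, C8-C5 drops to a single bond, and C5-C6 rises to a double bond. The diene `[CH2:6]=[CH:5]/[CH:8]=[CH:2]/C1CCC1` has the cyclobutyl group at C2, a methylene end at C6, and its C2-C8 double bond drawn trans.

Barriers are told in electronic energy, at B3LYP-D3(BJ)/def2-SVP; no structure was relaxed in a solvent model: each such model acts on the gas-phase geometries as they are; each barrier stands above the reactant at its lowest located minimum. This step's barrier stands at 38.5 kcal/mol in the gas phase and at 36.7 kcal/mol in a conductor-like polarizable continuum model of acetonitrile: the change of medium shifts the barrier by -1.8 kcal/mol. In the class as counted, 493 steps, the barrier shifts by a median of -2.4 kcal/mol, in eight of ten steps by -4.2 kcal/mol to -0.8 kcal/mol; this step, itself counted, lies within that span. When a further step of the class is taken up, the class's rule gives that step's barrier in the conductor-like model of acetonitrile as the one in the gas phase less 2.4 kcal/mol, the margin being 1.8 kcal/mol, the span's greatest distance from the median; the margin tells how well the one medium's barrier can stand in for the other's, nothing on the continuum model's accuracy; at 1.8 kcal/mol the margin is over half of the median's 2.4 kcal/mol: the rule says which way the barrier shifts rather than how far. On the present step 38.5 kcal/mol less 2.4 kcal/mol comes out at 36.1 kcal/mol, and the calculation in the conductor-like model of acetonitrile has 36.7 kcal/mol, so that 0.6 kcal/mol lies between the two, inside the margin; without the 2.4 kcal/mol of the rule the gap is 1.8 kcal/mol.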